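`N[N:8]([NH2:1])[CH3:7].CC[C:9]#[N:4]`

Let us start with the bonds on the board. C9-C7 forms and N4-H1 forms; C7-N8 breaks and N1-H1 breaks. That is the whole ledger of made and broken bonds, and we write the reaction under it: `N[N:8]([NH2:1])[CH3:7].CC[C:9]#[N:4]>>CC/[C:9](=[N:4]/[H])[CH3:7].[H]/[N:1]=[N:8]/N`.

Now the two partners. In `N[N:8]([NH2:1])[CH3:7]` the central nitrogen N8 carries the methyl carbon C7 and two amino groups, and one of these is N1 with the hydrogen H1 that we follow. In `CC[C:9]#[N:4]` the cyano carbon C9 is triply bonded to N4 and carries an ethyl group. The methyl group leaves N8 and ends up on C9, while H1 leaves N1 and ends up on N4. What remains of the first partner is `[H]/[N:1]=[N:8]/N`, drawn with a double bond between N1 and N8, and the nitrile becomes the imine `[H]/[N:4]=[C:9](\[CH3:7])CC`, as C9-N4 drops from a triple to a double bond. If we trace the reacting atoms around, C7, N8, N1, H1, N4, C9 and back to C7, we count a ring of six atoms at the transition state.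

So we have a methyl group and a hydrogen atom crossing between the same two molecules. What do we want to know? Does the methyl group let go of N8 while H1 still sits on N1, or do the two transfers go side by side? Where on the path does the transition state lie? And how high is it?

We need conventions on the board for this. For the bonds, bond orders are Wiberg bond orders in the IAO basis and charges are IAO charges. For the energies, what follows is electronic energy at B3LYP-D3(BJ)/def2-SVP in the gas phase wherever nothing else is named, with each barrier counted from the complex of the two partners.

We walk from the reactant end. The thing to look at near the start of the stretch is where the methyl carbon stands relative to N8 and C9, and where H1 stands between its two nitrogens: 4% into the stretch of the path in which the bonds change, the electronic energy at B3LYP-D3(BJ)/def2-SVP in the gas phase stands at 34.6 kcal/mol above the complex of the two partners; C9-C7 is 2.73 Å long (bond order 0.01), N4-H1 is 1.88 Å long (0.06), C7-N8 is 1.67 Å long (0.92), N1-H1 is 1.02 Å long (0.86).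

Next we move to the middle of the stretch and keep our eyes on the same four distances, the two around C7 and the two around H1. There, 50% into that stretch the energy stands at 65.3 kcal/mol; C9-C7 is 2.35 Å long (bond order 0.27), N4-H1 is 1.69 Å long (0.15), C7-N8 is 2.28 Å long (0.42), N1-H1 is 1.06 Å long (0.75).

Where is the top? In the calculation, the transition state comes at 53% of the stretch of the path in which the bonds change. At that place we ask how the methyl departure compares with its arrival, and at the transition state, C9-C7 is less advanced than C7-N8.

Now the sequence over the whole path. For the methyl group against the hydrogen, along the path C7-N8 changes before N1-H1. For the two bonds to H1, along the path N1-H1 and N4-H1 change together. And is there any resting place between these events? The computed profile says that the path runs in one stage.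

That leaves the height. The top of the path we have just walked corresponds to a 65.5 kcal/mol barrier in electronic energy above the complex of the two partners at B3LYP-D3(BJ)/def2-SVP in the gas phase. On the same geometries the second method yields a 77.6 kcal/mol barrier in electronic energy above the complex of the two partners at ωB97M-V/def2-TZVP//B3LYP-D3(BJ)/def2-SVP in the gas phase.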